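Looking at the two structures on the board, the forecaster thought of a double hydrogen transfer in one go. We have `[BH3-][NH3+]` on the left and `C/C=N/C` on the right, and the whole change reads `[BH3-:9][NH3+:5].C/[CH:4]=[N:8]/C>>[BH2:9][NH2:5].C[CH2:4][NH:8]C`. To fix the names, partner A is `[BH3-:9][NH3+:5]`, which bears H5, N5, H9 and B9, and partner B is `C/[CH:4]=[N:8]/C`, which bears C4 and N8. From the drawing alone we read the bookkeeping: H5-N8 forms, H9-C4 forms, H5-N5 breaks and B9-H9 breaks. The products are `BN` and `CCNC`.

Let us retell the reasoning while the board is still free of numbers. The forecaster reasoned that the hydrogen on boron is hydridic and would go to the carbon of the imine. It reasoned that the hydrogen on nitrogen is protic and would go to the imine nitrogen. The forecaster pictured the two transfers as suited in polarity to the double bond, so that no intermediate should appear. For the barrier, the forecaster judged that the methyl group on carbon should weaken the pull of that carbon for hydride, while the methyl group on nitrogen should make that nitrogen a stronger base. The forecaster thought that nothing on boron or nitrogen of the other molecule would hamper the approach. Against this, it reasoned that two strong bonds would have to stretch at once, and that the organising of the cyclic arrangement would already be paid in the complex. From this weighing it guessed its barrier. For the geometry, the forecaster expected the hydride transfer to be somewhat advanced, because the carbon end should have to build bonding before the change is committed. The proton passing between two nitrogen atoms was thought to be easy and to sit midway at the saddle point. Both the stretched bond from boron to hydrogen and the new bond from hydrogen to nitrogen should then stand away from their end values. The forecaster concluded that the transition state would be central.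

Now we turn to the calculation, beginning with geometry. The optimised saddle point carries a single imaginary frequency of 1271i cm-1, and the path has a single stage. We take the proton side of the picture to start with. At the far end we find H5-N8 measuring 1.02 Å at the product end of the path, and at the saddle point we find H5-N8 measuring 1.30 Å at the transition state. On this distance, the forecast of 1.35 Å for H5-N8 is 0.05 Å longer than the calculated value and counts as a hit. The bond that the proton leaves shows H5-N5 measuring 1.05 Å at the reactant end of the path and then H5-N5 measuring 1.28 Å at the transition state.

Next we look at the hydride side. The bond from boron starts as B9-H9 measuring 1.23 Å at the reactant end of the path, and the saddle point has B9-H9 measuring 1.33 Å at the transition state. The forecast of 1.38 Å for B9-H9 is 0.05 Å longer than the calculated value and counts as a hit. The partner contact on carbon is H9-C4 measuring 1.61 Å.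

How high is the climb? A word on conventions is due here: unless something else is named, an energy here is an electronic energy at ωB97X-D/def2-TZVP on geometries from B3LYP-D3(BJ)/def2-SVP in the gas phase, and a barrier is counted from the complex of the two partners. The computed profile has a reaction energy of -20.5 kcal/mol in electronic energy between the minima at the two ends of the path at ωB97X-D/def2-TZVP//B3LYP-D3(BJ)/def2-SVP in the gas phase. For the climb itself we write down a barrier in electronic energy above the complex of the two partners at ωB97X-D/def2-TZVP//B3LYP-D3(BJ)/def2-SVP in the gas phase that comes to 21.7 kcal/mol. Set against that number, the blind forecast of 22.0 kcal/mol for the barrier in electronic energy above the complex of the two partners at ωB97X-D/def2-TZVP//B3LYP-D3(BJ)/def2-SVP in the gas phase lies 0.3 kcal/mol over the calculated value and counts as a hit.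

What remains is how far the bonds have come at the saddle point. For this we need one more convention: the bond orders are of Wiberg's kind, in the IAO basis and the charges are IAO charges, at B3LYP-D3(BJ)/def2-SVP. On the proton side, H5-N8 has covered 41% of the way to its product bond order at the transition state, and H5-N5 has covered 41% of the way to its product bond order. On the hydride side, H9-C4 has covered 29% of the way to its product bond order, and B9-H9 has covered 33% of the way to its product bond order. The hydride transfer is thus less advanced than the forecaster expected. Over all of them, the four forming and breaking bonds have made 36% of their change in bond order on average. As to where the saddle point sits on the path, the blind forecast that the transition state would be central does not hold: the saddle point is early.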